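`[H]/[N:3]=[C:8](/C)[C:7](C)(N)[OH:9]`

Four atoms carry every change of this step: N3, C8, C7 and O9, which form a ring of four reacting atoms at the saddle point. In the reactant `[H]/[N:3]=[C:8](/C)[C:7](C)(N)[OH:9]` the imine nitrogen N3 is doubly bonded to C8, and C8 is joined to C7, the carbon that bears a methyl group, an amino group and the hydroxyl oxygen O9. In the product `C[C:8]1([OH:9])[NH:3][C:7]1(C)N` a ring of three atoms is drawn, made of N3 and the two carbons, and the hydroxyl group stands on the other carbon. Reading one drawing against the other gives the list of changes. C7-N3 forms. C8-O9 forms. C7-O9 breaks. C8-N3 drops to a single bond. The hydroxyl group thus moves from one carbon to its neighbour while the nitrogen bridges both.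

The saddle point and the minima on both sides of it were optimised at B3LYP-D3(BJ)/def2-SVP in the gas phase; each further level enters as a single point on these structures. Two things are open. How does the height of this saddle point differ from one level to another? And how high is it at each of them? One convention comes before any energy: what follows is electronic energy at B3LYP-D3(BJ)/def2-SVP in the gas phase wherever nothing else is named, with each barrier counted from the minimum at the reactant end of the path.

The shifts are taken from the level of the geometry outward. With the dispersion term left out, in electronic energy in the gas phase, the change from B3LYP-D3(BJ)/def2-SVP to B3LYP/def2-SVP//B3LYP-D3(BJ)/def2-SVP moves the barrier, counted from the minimum at the reactant end of the path, by 0.1 kcal/mol, which counts as about the same. For the next level in the series, in electronic energy in the gas phase, the change from B3LYP-D3(BJ)/def2-SVP to M06-2X/def2-TZVP//B3LYP-D3(BJ)/def2-SVP raises the barrier, counted from the minimum at the reactant end of the path, by 3.3 kcal/mol. For the remaining one, in electronic energy in the gas phase, the change from B3LYP-D3(BJ)/def2-SVP to ωB97M-V/def2-TZVP//B3LYP-D3(BJ)/def2-SVP raises the barrier, counted from the minimum at the reactant end of the path, by 1.1 kcal/mol.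

The heights themselves come in the same order of levels. According to the calculations, the barrier in electronic energy above the minimum at the reactant end of the path in the gas phase, always with the saddle point and the minima on both sides as optimised at B3LYP-D3(BJ)/def2-SVP, comes to 54.8 kcal/mol at B3LYP-D3(BJ)/def2-SVP, 54.7 kcal/mol at B3LYP/def2-SVP, 58.1 kcal/mol at M06-2X/def2-TZVP and 56.0 kcal/mol at ωB97M-V/def2-TZVP.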